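`N#CC[C:8](CC#N)=[O+:5][O-:2].CC(C)(C)[OH:1]`

On C8 sit two methylene groups, each bearing a cyano group, and C8 is drawn double-bonded to O5, which carries a positive formal charge and is joined to O2, which carries a negative one; in the other molecule, O1 bears a tert-butyl group and H1: `N#CC[C:8](CC#N)=[O+:5][O-:2].CC(C)(C)[OH:1]>>CC(C)(C)[O:1][C:8](CC#N)(CC#N)[O:5][OH:2]`.

The step drawn here, read from left to right, is an addition of the O-H bond of a single water or alcohol molecule across a carbonyl oxide, computed in the gas phase.

Partner A is `N#CC[C:8](CC#N)=[O+:5][O-:2]`, which bears O2, O5 and C8, and partner B is `CC(C)(C)[OH:1]`, which bears O1 and H1.

Which bonds have to change? Two bonds form, C8-O1 and O2-H1, and one breaks, O1-H1. C8-O5 drops to a single bond. Does an intermediate stand between the two sides, or is there a single passage? The path runs in one stage.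

How long are the three reacting bonds at the saddle point? The optimised structure has 1.96 Å for C8-O1 and 1.45 Å for O2-H1 and 1.07 Å for O1-H1 at the transition state. Against these stand the ends of the path, with O1-H1 measuring 0.98 Å at the reactant end of the path, O2-H1 measuring 0.97 Å at the product end of the path and C8-O1 measuring 1.39 Å.

How far has each bond come? Bond orders settle this, and the bond orders are of Wiberg's kind, in the IAO basis and the charges are IAO charges, at B3LYP-D3(BJ)/def2-SVP. C8-O1 stands at 37% of its change in bond order at the transition state, O2-H1 stands at 26% of its change in bond order and O1-H1 stands at 24% of its change in bond order.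

Do the two bonds to H1 keep pace with each other? Along the path O2-H1 and O1-H1 change together, and O2-H1 and O1-H1 are about equally far along at the transition state.

Where does the saddle point lie between the two sides? The three forming and breaking bonds have made 29% of their change in bond order on average at the transition state, and this is an early transition state.

Which partner gives up electrons on the way there? Partner B has given up 0.11 e of charge at the transition state, and partner A has taken up 0.11 e of charge at the transition state. At O1, the calculation has -0.58 e on O1 at the reactant end of the path and then -0.48 e on O1 at the transition state.

Energies come next, and the setting, unless another is named: free energy (harmonic, 1 M), ωB97X-D/def2-TZVP//B3LYP-D3(BJ)/def2-SVP, the gas phase, with a barrier measured from the separated molecules. What does it cost to bend each partner into shape? The electronic distortion energy of partner A at B3LYP-D3(BJ)/def2-SVP in the gas phase, 20.5 kcal/mol, is larger than that of partner B, 7.2 kcal/mol. Between the two bent partners, the calculation finds an electronic interaction energy of -36.3 kcal/mol between the two distorted partners at the transition state at B3LYP-D3(BJ)/def2-SVP in the gas phase.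

How high is the pass? The step faces an 11.0 kcal/mol barrier in free energy (harmonic, 1 M) above the separated molecules at ωB97X-D/def2-TZVP//B3LYP-D3(BJ)/def2-SVP in the gas phase.

Where does the step end? It closes with a reaction energy of -30.3 kcal/mol in free energy (harmonic, 1 M) between the separate, relaxed molecules of the two sides at ωB97X-D/def2-TZVP//B3LYP-D3(BJ)/def2-SVP in the gas phase.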